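The forecaster thought of a furan ring hidden in the bicyclic cage of the reactant. The step as drawn is `N#C[C:3]1=[C:7](c2ccc(Br)cc2)[C@@H:8]2O[C@H:4]1[CH:2]=[CH:9]2>>N#C[C:3]#[C:7]c1ccc(Br)cc1.o1[cH:8][cH:9][cH:2][cH:4]1`. As drawn, from left to right, this step is a retro-Diels-Alder loss of an alkyne from a 7-oxanorbornadiene to a furan. In the reactant, C3 carries the cyano group and C7 the bromophenyl group, and these two carbons share a double bond. C4 and C8 are the two bridgehead carbons: an oxygen atom links them on one side, and the pair C2 and C9, joined by the second double bond of the cage, links them on the other. Two bonds break, C4-C3 and C8-C7. The oxygen atom stays with C8, C9, C2 and C4 in the furan ring, and C3 and C7 leave as an alkyne with the cyano group on one end and the aryl ring on the other.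

The forecaster reasoned that the gain of the furan ring and the release of the cage should drive the step. It reasoned that conjugation at both ends of the alkyne should help the triple bond develop. The forecaster argued that the saddle point would still need two stretched sigma bonds with the ring and the triple bond only partly formed. The forecaster concluded that both sides should enter its estimate of the barrier. The forecaster expected the unequal substitution on C3 and C7 to make the cleavage asynchronous. It reasoned that the cyano group should be the stronger acceptor and should polarize the saddle point. It concluded that C4-C3 should therefore be the longer bond there and that C8-C7 should be the shorter one. The forecaster pictured both bonds stretched past a single bond and still short of severed. It concluded that the transition state should stand at a central position.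

For the energies that come next, what follows is free energy (harmonic, 1 atm) at ωB97M-V/def2-TZVP on geometries from B3LYP-D3(BJ)/def2-SVP in the gas phase wherever nothing else is named, with each barrier counted from the minimum at the reactant end of the path. The path runs in one stage. The step as a whole carries a reaction energy in free energy (harmonic, 1 atm) between the minima at the two ends of the path at ωB97M-V/def2-TZVP//B3LYP-D3(BJ)/def2-SVP in the gas phase that comes to 6.9 kcal/mol. The cost of reaching the saddle point comes out as a 36.5 kcal/mol barrier in free energy (harmonic, 1 atm) above the minimum at the reactant end of the path at ωB97M-V/def2-TZVP//B3LYP-D3(BJ)/def2-SVP in the gas phase. The blind forecast of 28.0 kcal/mol for the barrier in free energy (harmonic, 1 atm) above the minimum at the reactant end of the path at ωB97M-V/def2-TZVP//B3LYP-D3(BJ)/def2-SVP in the gas phase lies 8.5 kcal/mol under the calculated value.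

The geometry comes next. On the side of the aryl group, the calculation records a C8-C7 distance of 1.56 Å at the reactant end of the path and a C8-C7 distance of 2.06 Å at the transition state. The forecast of 2.10 Å for C8-C7 is 0.04 Å longer than the calculated value and counts as a hit. On the side of the cyano group, the optimised structures have a C4-C3 distance of 1.56 Å at the reactant end of the path and a C4-C3 distance of 2.26 Å at the transition state. The forecast of 2.25 Å for C4-C3 is 0.01 Å shorter than the calculated value and counts as a hit.

Distances are joined by a measure of the bonding itself: bond orders are Wiberg bond orders in the IAO basis and charges are IAO charges, at B3LYP-D3(BJ)/def2-SVP. At the saddle point the two breaking bonds appear as C8-C7 with a bond order of 0.44 at the transition state and C4-C3 with a bond order of 0.32. The bonds of the future furan ring appear as C8-C9 with a bond order of 1.28, C2-C4 with a bond order of 1.32 and C9-C2 with a bond order of 1.55. Between the future alkyne carbons stands C3-C7 with a bond order of 2.14. C8-C7 has made 54% of its change in bond order, and C4-C3 has made 66% of its change in bond order. On average the two breaking bonds stand at 60% of their change in bond order, with a synchronicity of 0.90 at the transition state. The blind forecast that the transition state would be central does not hold: the saddle point is late.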